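The forecaster reasoned that a saturated carbon shifting from one nitrogen of a nitrogen-carbon-nitrogen unit to the other should be costly. It reasoned that such a carbon would have to keep two partial bonds at once inside a small ring. The forecaster argued that the amino group on the migrating carbon could feed its lone pair into that carbon as both partial bonds stretch, and that this should bring the barrier down. It thought that the gas phase would give no outside help to the charge separation that such a picture implies, so the barrier was expected to stay high all the same. The forecaster judged the two sides to be near mirror images of each other, so the transition state should be central. On the lengths, the forecaster expected the two partial bonds to be long and equal to each other.

What can be read off the structures without any calculation? The reactant is `[H]/[N:3]=[C:1](/C)[N:6](C)[CH2:7]N` and the product is `C/[N:6]=[C:1](\C)[NH:3][CH2:7]N`. In the reactant C7 is bonded to N6, which also bears a methyl group, and C1 is drawn with a double bond to N3. In the product C7 is bonded to N3, and the double bond of C1 is drawn to N6. C7-N6 breaks and C7-N3 forms. The atoms C7, N6, C1 and N3 make up a ring of four at the saddle point.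

What has to be known about that ring before anything else? The distances from C7 to the two nitrogens. The calculation gives 2.45 Å for C7-N6 and 2.45 Å for C7-N3 at the transition state. A length alone says nothing about how much bonding is left, and for that a definition is needed: the charges are IAO charges and the bond orders are of Wiberg's kind, in the IAO basis, at B3LYP-D3(BJ)/def2-SVP on the data set's geometries. The saddle point then shows C7-N6 with a bond order of 0.22 at the transition state and C7-N3 with a bond order of 0.22. How far has each bond come on that measure? The calculation gives this answer: C7-N6 has made 78% of its change in bond order, and C7-N3 has made 21% of its change in bond order. For the pair as a whole, on average the two forming and breaking bonds stand at 49% of their change in bond order. What of the two bonds of C1 to the nitrogens? The saddle point has N3-C1 with a bond order of 1.51 and C1-N6 with a bond order of 1.45. Where does the charge sit? The calculation puts C7 with a charge of 0.00 e, beside N3 with a charge of -0.61 e and N6 with a charge of -0.46 e.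

Now the energies, and a convention has to stand in front of them: energies are given in electronic energy at B3LYP-D3/TZVP in the gas phase, unless something else is named, and a barrier is counted from the reactant as the data set optimised it on its own. Bond orders and charges are ours, at B3LYP-D3(BJ)/def2-SVP on the geometries of the RGD1 data set; the energies are that set's own, at B3LYP-D3/TZVP; the set assigned the saddle point to this reaction with a trained classifier, and it reports no path followed from it at a DFT level. The data set lists this step in the opposite direction: the side told here as the reactant is the one that it lists as the product, and the barrier told here is counted from the data set's own energies of the saddle point and of that side. How high is the saddle point? The calculation gives a 50.9 kcal/mol barrier in electronic energy at B3LYP-D3/TZVP in the gas phase (above the reactant as the data set optimised it on its own). How do the two sides compare? The calculation gives a reaction energy in electronic energy at B3LYP-D3/TZVP in the gas phase (between the molecules of the two sides, each as the data set optimised it on its own) that comes to -3.2 kcal/mol. For the way back it gives a 54.1 kcal/mol reverse barrier in electronic energy at B3LYP-D3/TZVP in the gas phase (above the product as the data set optimised it on its own).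

That leaves the verdicts, item by item. On the barrier: the blind forecast of 35.0 kcal/mol for the barrier in electronic energy at B3LYP-D3/TZVP in the gas phase (above the reactant as the data set optimised it on its own) lies 15.9 kcal/mol under the calculated value. On the place of the saddle point: the blind forecast that the transition state would be central holds: the saddle point is central. On the breaking bond: the blind forecast of 2.05 Å for C7-N6 at the transition state is 0.40 Å shorter than the calculated value. On the forming bond: the forecast of 2.05 Å for C7-N3 is 0.40 Å shorter than the calculated value.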